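Question: how high is the barrier of the step between the substrate and the allyl bromide, and which quantity does the word "barrier" name here?

The step as drawn is `c1(c[n:6]c2[nH]c(c(c2c1)C1NCCN=1)Cc1ccccc1)Cl.[Br:5][CH2:1]C=C>>c1(Cc2c(C3=NCCN3)c3cc(Cl)c[n+:6](c3[nH]2)[CH2:1]C=C)ccccc1.[Br-:5]`. In the substrate, N6 belongs to the six-membered ring and has two ring neighbours: a carbon with one hydrogen, next to the carbon that bears chlorine, and a fusion carbon that also bears the nitrogen of the five-membered ring. In the allyl bromide, C1 is a methylene carrying Br5 and a vinyl group. Two bonds change: N6-C1 forms and C1-Br5 breaks. In the product, N6 bears the allyl group and a formal positive charge, and Br5 is bromide.

What happens here is a displacement of halide from an alkyl halide by the ring nitrogen of a pyridine-type ring.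

Three questions are open. How high is the saddle point in bare electronic energy? What happens to that figure in free energy? What changes with the zero of the count?

For the answer, gas-phase electronic energy is meant, measured from the isolated molecules, if nothing else is said. The origin of both energies and geometries is OrbMol v2, which is a neural network potential.

The saddle point of this step stands at a barrier of 27.9 kcal/mol above the isolated molecules, in electronic energy. The path started from one starting conformer.

Next comes free energy, with the low modes treated after Grimme. In that treatment the entropy of each vibration lies between that of a harmonic oscillator and that of a free rotor, a softer vibration lying closer to the rotor, while zero-point energy and enthalpy stay harmonic. The same saddle point now shows a barrier of 42.2 kcal/mol above the isolated molecules, in free energy (1 atm, 298 K, low modes treated after Grimme). Put as a shift, the barrier from the isolated molecules grows by 14.3 kcal/mol once free energy takes the place of electronic energy.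

The other zero is the minimum that the two partners form with each other. Counting from the two partners' complex instead of the isolated molecules adds 7.9 kcal/mol to the electronic barrier. The saddle point then stands at a barrier of 35.8 kcal/mol above the partners' complex, in electronic energy. The fourth value for this one saddle point is a barrier of 35.9 kcal/mol above the two partners' complex, in free energy. The potential imitates ωB97M-V/def2-TZVPD.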